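In the thiosulfinate `C[CH:8](C)[S:3][S@:6](c1cccc(C(F)(F)F)c1)=[O:2]`, C8 carries two methyl groups and the hydrogen H8, and its remaining bond runs to S3. S3 has two neighbours, C8 and S6, and links this isopropyl group to the sulfinyl sulfur. S6 carries three groups: S3, the oxygen O2, drawn with a double bond, and a phenyl ring whose trifluoromethyl group stands meta to S6. S6 is drawn as a stereocentre. The reaction as drawn is `C[CH:8](C)[S:3][S@:6](c1cccc(C(F)(F)F)c1)=[O:2]>>C[C:8](C)=[S:3].FC(F)(F)c1cccc([S:6][OH:2])c1`. The step drawn here, read from left to right, is a syn elimination of a thiosulfinate over five centres, giving a thiocarbonyl compound and a sulfenic acid.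

The five centres are H8, C8, S3, S6 and O2, taken along the chain of the reactant, with H8 and O2 at its two ends. Two bonds break, H8-C8 and S3-S6, and one forms, H8-O2. C8-S3 rises to a double bond. In the thiocarbonyl compound, C8 bears the two methyl groups and S3, and S3 is a terminal sulfur with C8 as its one neighbour. In the sulfenic acid, S6 bears the phenyl ring and O2 through single bonds, and O2 carries the former H8. As drawn, S6 is a stereocentre in the reactant alone.

Electronic energies in the gas phase, barriers from the reactant at its lowest located minimum; both levels on geometries from B3LYP-D3(BJ)/def2-SVP. 15.8 kcal/mol at B3LYP/def2-SVP, 16.7 kcal/mol at B3LYP-D3(BJ)/def2-SVP: this step's barrier moves by +0.9 kcal/mol between the two. The moves of 96 steps computed alike in its class have the median +0.7 kcal/mol; eight of ten are found in the span from +0.1 kcal/mol to +1.9 kcal/mol: this step lies inside that span. The class moves by +0.7 kcal/mol in the median, by less than its allowance; on a single step the median may help or not; what carries over to a next step computed alike is the barrier at B3LYP/def2-SVP plus the class's median, with an allowance of 1.2 kcal/mol, as an estimate of the barrier at B3LYP-D3(BJ)/def2-SVP: in eight of ten cases or more a counted step stayed within the allowance. With nothing added this step's barriers at B3LYP/def2-SVP and at B3LYP-D3(BJ)/def2-SVP lie 0.9 kcal/mol apart; the sum comes to 16.5 kcal/mol with the median, 0.2 kcal/mol away: within the allowance. The 96 steps counted do not include this step. A basis as small as def2-SVP describes oxidised sulfur poorly. With the geometries unchanged, a better level, ωB97M-V/def2-TZVP, gives this step a barrier of 29.8 kcal/mol.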